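`Br/[CH:5]=[CH:7]/[CH:8]=[CH2:4].C[N:2]=[O:1]`

The bromine sits on C5, one end of the diene `Br/[CH:5]=[CH:7]/[CH:8]=[CH2:4]`, and the other end, C4, is a plain methylene with two hydrogens and no group on it. Between these ends stand C7 and C8, each with one hydrogen. The other molecule is nitrosomethane, `C[N:2]=[O:1]`: a methyl group on N2, and O1 double-bonded to N2 with nothing else on it. So each molecule brings one group to the reaction, and each group stands directly on a reacting atom: the bromine on a carbon, the methyl on the nitrogen.

As drawn, the whole reaction is `Br/[CH:5]=[CH:7]/[CH:8]=[CH2:4].C[N:2]=[O:1]>>C[N:2]1[CH2:4][CH:8]=[CH:7][C@@H:5](Br)[O:1]1`. The methylene end meets the nitrogen, where the new bond C4-N2 forms, and the bromine-bearing end meets the oxygen, where the new bond C5-O1 forms. In the same step C4-C8 drops to a single bond, C7-C5 drops to a single bond, N2-O1 drops to a single bond, and C8-C7 rises to a double bond. Nothing leaves: every atom of both molecules ends up in the product. At the transition state the reacting atoms form a ring of six atoms, and the approach is endo.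

The product `C[N:2]1[CH2:4][CH:8]=[CH:7][C@@H:5](Br)[O:1]1` is a six-membered ring holding four carbons, one nitrogen and one oxygen, with the nitrogen and oxygen bonded to each other. The methyl group stays on N2, which now carries three single bonds: to the methyl carbon, to C4 and to O1. The bromine stays on C5, which now carries O1 as well, so the bromine and the ring oxygen share one carbon, and C5 is a stereocentre as drawn. C4 is now a ring methylene between N2 and C8. The ring's one double bond stands in the middle of the old diene chain.

This reaction's class has a card, which rests on 34 reactions of our own computing; each is, as drawn, a hetero-Diels-Alder reaction of a diene with a heterodienophile, and has a path that joins its two ends; all of them are computed here along the path that takes the endo approach, form pairings other than those of a cyclopentadiene, a furan, butadiene, a 1-substituted open-chain diene or a 2-substituted open-chain diene with an aliphatic aldehyde, and have 7 to 9 non-hydrogen atoms in all. At ωB97M-V/def2-TZVP//B3LYP-D3(BJ)/def2-SVP in the gas phase, all energies are electronic; a barrier counts from the separated molecules. The card's barriers have a median of 13.6 kcal/mol; eight of ten lie between 11.8 kcal/mol and 19.4 kcal/mol. As an estimate for a member left out, the median of the others has a mean absolute error of 2.8 kcal/mol; for 59% of the members it lies within two kcal/mol. The card's estimate for this reaction, made without it, comes to 13.6 kcal/mol. The barrier from the calculation itself is 13.2 kcal/mol. That lies inside the span of the card's middle eight tenths. The estimate came out 0.4 kcal/mol too high, a miss smaller than the card's mean error of 2.8 kcal/mol. At the saddle point, C4-N2 measures 1.66 Å to 1.97 Å in eight of ten of the card's reactions, 1.93 Å by the card's estimate and 1.95 Å in the calculation; C5-O1 measures 2.06 Å to 2.64 Å in eight of ten of the card's reactions, 2.56 Å by the card's estimate and 2.60 Å in the calculation. By how far its bonds have changed, this is an early transition state.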